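The two reactions are `C[C:1]1=[C:7](F)[CH2:2][S:3](=O)(=O)[CH2:8]1>>C[C:1]([C:7](F)=[CH2:2])=[CH2:8].O=[S:3]=O` and `C[C:1]1=[C:7](c2cccnc2)[CH2:2][S:3](=O)(=O)[CH2:8]1>>C[C:1]([C:7](c1cccnc1)=[CH2:2])=[CH2:8].O=[S:3]=O`.

The pair shown is made of two reactions of a single class: from left to right as drawn, a cheletropic loss of sulfur dioxide from a 3-sulfolene to a diene each time.

Both the fluoro member and the 3-pyridyl member start from a single molecule on the left-hand side: a five-membered ring of four carbons and one sulfur, with two oxygens on the sulfur and a methyl group on one ring carbon. The right-hand side of each holds two molecules: sulfur dioxide, identical in the two reactions, and an open-chain diene. On the left, S3 is bonded to C2 and to C8. On the right, C2-S3 and C8-S3 are gone, and S3 stands in sulfur dioxide with its two oxygens. The ring on the left has its carbon-carbon double bond between C1 and C7. On the right, C7-C1 drops to a single bond, C2-C7 rises to a double bond and C1-C8 rises to a double bond. The one group that is changed sits on C7 on both sides: a fluorine atom in the fluoro member, a 3-pyridyl ring joined through one of its carbons in the 3-pyridyl member. C7 is itself an atom whose bonds change, and it is next to C2, one end of a broken bond.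

Which member has the lower, that is the more negative, reaction energy is said only for differences above 1.0 kcal/mol; in the solvent model no structure is relaxed again: reactants and products stand as optimised in the gas phase; only the medium changes; the reaction energies stay electronic and at B3LYP-D3(BJ)/def2-SVP; a reaction energy is, for both members, the difference between the separate, relaxed molecules of the two sides, left-hand side subtracted from right-hand side.

The fluoro member has a reaction energy of 5.1 kcal/mol in the gas phase, the 3-pyridyl member one of 10.2 kcal/mol: the fluoro member is lower in reaction energy by 5.1 kcal/mol.

In a conductor-like polarizable continuum model of toluene the reaction energy of the fluoro member is 6.8 kcal/mol and that of the 3-pyridyl member 12.5 kcal/mol; the two differ by 5.7 kcal/mol, with the fluoro member the lower.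

Run the 3-pyridyl member's reaction forwards and the fluoro member's backwards, on paper: the energy of that exchange is the 3-pyridyl member's reaction energy less the fluoro member's.

The step from the gas phase to the conductor-like model of toluene changes the reaction energy of the fluoro member by +1.7 kcal/mol and that of the 3-pyridyl member by +2.3 kcal/mol: the difference goes from +5.1 kcal/mol to +5.7 kcal/mol, a change of 0.6 kcal/mol.

Within the class (365 counted pairs from 285 reactions), a reaction energy shifts by 1.7 kcal/mol in the median, a difference by 0.2 kcal/mol (sizes only); eight in ten differences change by 0.5 kcal/mol at most; a lower member is named in the gas phase in 269 pairs; in the conductor-like model of toluene that member stays lower in 262, gives way in none, and the call is too close in 7; this pair was itself counted.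

Given a further pair from this class, estimate the difference in the conductor-like model of toluene by the one in the gas phase; eight times out of ten the two lie within 0.5 kcal/mol; the lower member stays the lower in 262 of 269 pairs that can be ranked; the 0.2 kcal/mol of a difference compares with 1.7 kcal/mol for a reaction energy on its own: at least double; the counts compare one setting with the other and give no verdict on the continuum model.

In this pair the difference changes by 0.6 kcal/mol, outside the rule's 0.5 kcal/mol; and the fluoro member keeps the lower reaction energy from the gas phase to the conductor-like model of toluene.

How often such an estimate holds was counted on some computed cases of the class; for further cases it may hold less often.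

With the geometries unchanged, a better level, ωB97M-V/def2-TZVP, gives gas-phase reaction energies of +15.1 kcal/mol for the fluoro member and +19.4 kcal/mol for the 3-pyridyl member.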